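Read from the drawn structures, `COC(=O)C[S@@:1](=[O:7])[S:6][CH:9]1CCCC1` and `CC(C)(C)[S@@:1](=[O:7])[S:6][CH:9]1CCCC1` share everything except one group on S1, which is (methoxycarbonyl)methyl in the one and tert-butyl in the other. S1 also carries O7, through a drawn double bond, and S6, and S6 is joined to C9 of a cyclopentyl ring; C9 bears H9. Both reactions are drawn alike, here for the (methoxycarbonyl)methyl member: `COC(=O)C[S@@:1](=[O:7])[S:6][CH:9]1CCCC1>>COC(=O)C[S:1][OH:7].C1CC[C:9](=[S:6])C1`. H9 passes from C9 to O7: H9-O7 forms, H9-C9 breaks and S6-S1 breaks, while C9-S6 rises to a double bond and S1-O7 drops to a single bond. The reacting atoms form a ring of five atoms at the transition state.

The varied group stands directly on S1, an atom that loses a bond to S6, and O7, the atom that receives H9, is next to it. C9, the carbon that gives up H9, is separated from S1 by S6. Two questions are open. What does this exchange of groups do to the barrier? And does its effect at the transition state stay at S1, or does it reach the transfer of H9 between C9 and O7?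

Before any energy is quoted, a convention: unless something else is named, an energy here is an electronic energy at ωB97M-V/def2-TZVP on geometries from B3LYP-D3(BJ)/def2-SVP in the gas phase and a barrier is counted from the reactant at its lowest located minimum. In the calculation, going from the (methoxycarbonyl)methyl member to the tert-butyl member raises the barrier in electronic energy above the reactant at its lowest located minimum at ωB97M-V/def2-TZVP//B3LYP-D3(BJ)/def2-SVP in the gas phase by 1.6 kcal/mol, from 25.9 kcal/mol to 27.5 kcal/mol.

The transition states come next, one bond at a time. For the bonds, by bond order is meant the Wiberg bond order in the IAO basis, at B3LYP-D3(BJ)/def2-SVP. The group stands on S1, and the bond to ask about next is S6-S1. What of its length and its progress, and of the progress of H9-O7? The two members are about the same in the S6-S1 distance, the share of its change in bond order that H9-O7 has made and the share of its change in bond order that S6-S1 has made, all at the transition state.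

The transfer of H9 remains. How long is H9-O7 in each structure? H9-O7 at the transition state of the (methoxycarbonyl)methyl member, 1.28 Å, is longer than that bond at the transition state of the tert-butyl member, 1.23 Å. And the bond that H9 is leaving? H9-C9 at the transition state of the tert-butyl member, 1.36 Å, is longer than that bond at the transition state of the (methoxycarbonyl)methyl member, 1.31 Å. How far has that bond come? The share of its change in bond order that H9-C9 has made at the transition state of the tert-butyl member, 54%, is larger than that at the transition state of the (methoxycarbonyl)methyl member, 48%.

Each member also has its own balance of bonds. At the transition state of the (methoxycarbonyl)methyl member, H9-O7 and H9-C9 are about equally far along, and at the transition state of the (methoxycarbonyl)methyl member, S6-S1 and H9-C9 are about equally far along. H9-C9 and H9-O7 are about equally far along at the transition state of the tert-butyl member. On the path as a whole, the transition state is central in both members.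

What remains is where each step ends. The separate products give the last comparison of the two sides: the reaction energy in electronic energy between the separate, relaxed molecules of the two sides at ωB97M-V/def2-TZVP//B3LYP-D3(BJ)/def2-SVP in the gas phase for the tert-butyl member, 15.2 kcal/mol, is higher than that for the (methoxycarbonyl)methyl member, 9.7 kcal/mol. A second comparison of barriers comes from the geometries themselves: the barrier in electronic energy above the reactant at its lowest located minimum at B3LYP-D3(BJ)/def2-SVP in the gas phase for the (methoxycarbonyl)methyl member, 13.8 kcal/mol, is lower than that for the tert-butyl member, 16.0 kcal/mol.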